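I start from the drawing, `Oc1ccc(/[CH:3]=[CH:2]\[CH2:4][O:5][CH:7]=[CH2:9])cc1`. C3 carries the para-hydroxyphenyl ring and is double-bonded to C2. C2 is joined to the methylene C4, and C4 hangs on O5. O5 carries the vinyl group, C7 and its terminal methylene C9. The aryl ring and C4 are drawn on the same side of the alkene.

Now the bonds. C9-C3 forms. O5-C4 breaks. C7-O5 rises to a double bond, and so an aldehyde appears. C4-C2 rises to a double bond, a terminal vinyl group. C9-C7 drops to a single bond. C2-C3 drops to a single bond. The product is `Oc1ccc([C@@H:3]([CH2:9][CH:7]=[O:5])[CH:2]=[CH2:4])cc1`. The reacting atoms close a ring of six atoms at the saddle point, and its shape is a boat.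

What would one expect without numbers? The forecaster reasoned that C3 ends up saturated, so that the conjugation between aryl ring and alkene would be lost. It reasoned that this loss would take away part of the energy release, while the new carbonyl group should still carry the step downhill. For the barrier, the forecaster assumed an intrinsic chair value and expected a boat penalty on top of it. The forecaster thought that bond formation at a benzylic carbon would be electronically acceptable, so that the barrier should not be unusually high.

I need a convention before any energy: the level is ωB97M-V/def2-TZVP//B3LYP-D3(BJ)/def2-SVP in the gas phase and the energies are given in electronic energy, unless something else is named; a barrier is counted from the reactant at its lowest located minimum. For the boat saddle point the calculation gives a 40.6 kcal/mol barrier in electronic energy above the reactant at its lowest located minimum at ωB97M-V/def2-TZVP//B3LYP-D3(BJ)/def2-SVP in the gas phase. On the height of the climb, the blind forecast of 32.0 kcal/mol for the barrier in electronic energy above the reactant at its lowest located minimum at ωB97M-V/def2-TZVP//B3LYP-D3(BJ)/def2-SVP in the gas phase lies 8.6 kcal/mol under the calculated value. The blind forecast of -13.0 kcal/mol for the reaction energy in electronic energy between the separate, relaxed molecules of the two sides at ωB97M-V/def2-TZVP//B3LYP-D3(BJ)/def2-SVP in the gas phase lies 1.5 kcal/mol over the calculated value and counts as a hit.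

Next I walk through the kinds of energy. With vibrations counted at their ground level, I get a 38.4 kcal/mol barrier in electronic energy with zero-point energy above the reactant at its lowest located minimum at ωB97M-V/def2-TZVP//B3LYP-D3(BJ)/def2-SVP in the gas phase. Then comes a 38.3 kcal/mol barrier in enthalpy above the reactant at its lowest located minimum at ωB97M-V/def2-TZVP//B3LYP-D3(BJ)/def2-SVP in the gas phase. After that stands a 38.9 kcal/mol barrier in free energy (harmonic, 1 atm) above the reactant at its lowest located minimum at ωB97M-V/def2-TZVP//B3LYP-D3(BJ)/def2-SVP in the gas phase. The treatment of low modes after Grimme places each vibration's entropy between that of a harmonic oscillator and that of a free rotor, closer to the rotor the softer the vibration, while zero-point energy and enthalpy stay harmonic. With it I find a 38.8 kcal/mol barrier in free energy (low modes after Grimme, 1 atm) above the reactant at its lowest located minimum at ωB97M-V/def2-TZVP//B3LYP-D3(BJ)/def2-SVP in the gas phase. Changing the standard state leaves me with a 38.9 kcal/mol barrier in free energy (harmonic, 1 M) above the reactant at its lowest located minimum at ωB97M-V/def2-TZVP//B3LYP-D3(BJ)/def2-SVP in the gas phase.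

Last, I keep the geometries and change the level: the barrier in electronic energy above the reactant at its lowest located minimum in the gas phase, always with the saddle point and the minima on both sides as optimised at B3LYP-D3(BJ)/def2-SVP, comes to 33.5 kcal/mol at B3LYP-D3(BJ)/def2-SVP, 41.1 kcal/mol at M06-2X/6-311+G(d,p), 42.0 kcal/mol at M06-2X/def2-TZVP, 35.7 kcal/mol at PBE0-D3(BJ)/def2-TZVP and 40.6 kcal/mol at ωB97M-V/def2-TZVP.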